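The bonds to be made and broken are read off the labelled atoms of `[H]/N=[C:4](/N)[C:8](=O)[O:9][CH:6]=O>>O=[C:8]=[O:9].[H]/N=[C:4](/N)[CH:6]=O`. A class here gathers steps in which the same bonds change; in this step a carbon-carbon bond forms, a carbon-carbon bond breaks, a carbon-oxygen bond breaks and a carbon-oxygen single bond becomes a double bond; its fellow members are steps that start from one molecule, from two public data sets, recomputed here. Of a structure only the changing bonds, and which of them have an atom in common, decide on membership; 10 non-hydrogen atoms is the largest member's size. The reactant is one open-chain molecule, a mixed anhydride, in which the bridging oxygen O9 joins the carbonyl carbon C8 to the formyl carbon C6. C8 carries a doubly bonded oxygen besides O9, and its third neighbour is C4. C4 is the central carbon of an amidine unit: it bears an imine nitrogen, doubly bonded and carrying one hydrogen, and a singly bonded amino group. C6 carries one hydrogen and a doubly bonded oxygen, and it ends the chain. All atoms are drawn without formal charge, and the reactant has no ring as drawn. In the step, C4-C6 forms, C8-C4 and C6-O9 break, and C8-O9 rises to a double bond. At the saddle point the reacting atoms C4, C8, O9 and C6 make up a ring of four atoms. The products are carbon dioxide, whose C8 now bears O9 and the other oxygen by double bonds, and a formyl amidine, whose C4 now bears C6 through the new single bond. Geometries from B3LYP-D3(BJ)/def2-SVP; on them electronic energies in the gas phase, barriers from the minimum at the reactant end of the path. Between M06-2X/def2-TZVP and ωB97M-V/def2-TZVP this step's barrier moves by -1.8 kcal/mol: from 68.5 kcal/mol to 66.7 kcal/mol. Its class, 107 steps computed alike, has a median of -1.2 kcal/mol for that change, with eight of ten from -2.2 kcal/mol to 0.0 kcal/mol: this step lies inside that span. Take the barrier at M06-2X/def2-TZVP of a next step computed alike and add the median of its class; the barrier at ωB97M-V/def2-TZVP should lie within 1.2 kcal/mol of that: it held in eight of ten or more of these steps. Left as it stands, this step's 68.5 kcal/mol at M06-2X/def2-TZVP lies 1.8 kcal/mol from its barrier at ωB97M-V/def2-TZVP; once the median is added the distance is 0.6 kcal/mol (the sum: 67.3 kcal/mol): within the allowance. This step belongs to the 107 steps counted.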